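`CO[C:1]([N-:7][N+:9]#[C:5]C)=[O:4]`

Which bonds have to be made and broken among C1, O4, C5, N7 and N9 in `CO[C:1]([N-:7][N+:9]#[C:5]C)=[O:4]>>CO[c:1]1[n:7][n:9][c:5](C)[o:4]1`?

As drawn, from left to right, this step is a ring closure of an N-acyl nitrile imine to a 1,3,4-oxadiazole.

One bond has to be made: C5-O4 forms, joining the carbon at one end of the chain to the oxygen at the other. Nothing has to be broken outright. Three further bonds change order between atoms that stay bonded. With the ring written in alternating single and double bonds, C1-O4 drops to a single bond, N7-C1 rises to a double bond, and C5-N9 drops from a triple to a double bond.

What does the chain look like at the start? The reactant is open, and its atoms run in the sequence O4, C1, N7, N9, C5. O4 is a carbonyl oxygen with a double bond to C1. N7 carries a formal negative charge, N9 carries a formal positive charge, and N9 has a triple bond to C5.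

What sits on these atoms beyond the chain itself? C1 bears a methoxy group, which gives that carbon three neighbours: O4, N7 and the methoxy oxygen. C5 bears a methyl group and has two neighbours, N9 and the methyl carbon. N7 and N9 carry no substituent and no hydrogen, and O4 has C1 as its one neighbour.

What is new in the product? It is a five-membered ring of O4, C1, N7, N9 and C5, closed by C5-O4 and free of formal charges. O4 now bears two ring carbons, C1 and C5. The methoxy group stands on C1 and the methyl group on C5.

Gas phase, electronic energies, barriers from the reactant at its lowest located minimum; the geometries come from B3LYP-D3(BJ)/def2-SVP.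

From B3LYP-D3(BJ)/def2-SVP to B3LYP-D3(BJ)/def2-TZVP this step's barrier goes from 11.8 kcal/mol to 11.3 kcal/mol: by -0.5 kcal/mol.

Its class, 97 steps computed alike, has a median of -0.2 kcal/mol for that change, with eight of ten from -0.9 kcal/mol to -0.1 kcal/mol: this step lies inside that span.

The class's median move, -0.2 kcal/mol, is small: what counts on a next step of this class computed alike is the allowance: the barrier at B3LYP-D3(BJ)/def2-SVP with the median added came within 0.7 kcal/mol of the barrier at B3LYP-D3(BJ)/def2-TZVP in eight of ten or more of these steps.

This step's own sum, 11.6 kcal/mol, misses its barrier at B3LYP-D3(BJ)/def2-TZVP by 0.3 kcal/mol: within the allowance; without the median added the miss is 0.5 kcal/mol; this step is one of the 97 steps counted.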